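What does the drawing itself vouch for? In `CC(C)[c:6]1[cH:5][cH:13][cH:9][c:1]([O:7][CH2:10][CH:4]=[CH2:11])[cH:3]1>>CC(C)[C:6]1=[CH:3][C:1](=[O:7])[C@@H:9]([CH2:11][CH:4]=[CH2:10])[CH:13]=[CH:5]1`, the ring carbon C1 bears the ether oxygen O7, and O7 carries the allyl chain C10, C4, C11. The isopropyl group sits on C6, so it stands on neither C1 nor C9. C3, between C1 and C6, and C9, on the other side of C1, each bear a hydrogen. As drawn, C9-C11 forms and O7-C10 breaks.

As drawn, from left to right, this step is a Claisen-type [3,3]-sigmatropic rearrangement of an allyl vinyl or allyl aryl ether, sulfide or amine.

The forecaster reasoned that the ring must give up its delocalization on the way to the product, and that this would raise the cost of the climb. It argued that the new carbonyl and the cyclic geometry would hold that cost in bounds. The forecaster judged O7-C10 to be the weaker bond, and it expected the breaking of that bond to run ahead of the forming of C9-C11. It reasoned that C9 would be reluctant to leave the delocalized ring. The forecaster expected the loss of delocalization to be only partly developed at the transition state, so it judged that this state should be central. It pictured a single transition state with no intermediate, so the path should run in one stage.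

Now the calculation. Energies are given in electronic energy at B3LYP-D3(BJ)/def2-SVP in the gas phase and a barrier is counted from the minimum at the reactant end of the path, unless something else is named. Bond orders are Wiberg bond orders in the IAO basis.

How long are O7-C10 and C9-C11 on the climb? At 25% of the stretch of the path in which the bonds change, the electronic energy at B3LYP-D3(BJ)/def2-SVP in the gas phase is 26.0 kcal/mol above the minimum at the reactant end of the path, with C9-C11 at 2.46 Å (bond order 0.12), O7-C10 at 1.77 Å (0.67).

Where along the stretch does the saddle point sit? The transition state comes at 53% of the stretch of the path in which the bonds change. The blind forecast that the transition state would be central holds: judged by how far the bond changes have come at the transition state, 54% on average (under 40% early, over 60% late), the transition state is central; the per cent of the stretch says where it lies on the way, which is another measure.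

How high is that saddle point? One answer is a barrier of 40.0 kcal/mol above the minimum at the reactant end of the path, in electronic energy at ωB97M-V/def2-TZVP//B3LYP-D3(BJ)/def2-SVP in the gas phase. The path's own answer is a barrier of 34.2 kcal/mol above the minimum at the reactant end of the path, in electronic energy at B3LYP-D3(BJ)/def2-SVP in the gas phase. The blind forecast of 32.0 kcal/mol for the barrier in electronic energy above the minimum at the reactant end of the path at B3LYP-D3(BJ)/def2-SVP in the gas phase lies 2.2 kcal/mol under the calculated value.

Do O7-C10 and C9-C11 change together, or does one of them run ahead? The blind forecast that O7-C10 would change before C9-C11 along the path holds: along the path C9-C11 lags behind O7-C10.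

How do the two bonds compare on the stretch itself? O7-C10 has made half of its change by 39% of the stretch of the path in which the bonds change, and C9-C11 has made half of its change by 61% of that stretch.

And at the saddle point, which of C9-C11 and O7-C10 has come further? At the transition state, C9-C11 is less advanced than O7-C10.

Could the path stop somewhere on the way from O7 to C9? The blind forecast that the path would run in one stage holds: the path runs in one stage.

What is left of O7-C10 on the far side, and how strong is C9-C11 there? At 99% of the stretch of the path in which the bonds change, the electronic energy at B3LYP-D3(BJ)/def2-SVP in the gas phase is 18.3 kcal/mol above the minimum at the reactant end of the path, with C9-C11 at 1.63 Å (bond order 0.88), O7-C10 at 2.51 Å (0.04). The path goes on beyond the point at 99% of that stretch: the energy there is still 7.3 kcal/mol above the minimum at the product end of the path. The calculation gives a reaction energy of 11.0 kcal/mol between the minima at the two ends of the path, in electronic energy at B3LYP-D3(BJ)/def2-SVP in the gas phase.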